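On the board we have `CC[N+:6](=[CH2:1])[O-:5]` and `C[C:8](C1OCCO1)=[CH2:9]`. Let us read the nitrone from the nitrogen outward. N6 carries an ethyl group, a double bond to the methylene end C1 and a single bond to O5, with a formal plus on N6 and a formal minus on O5. C1 bears nothing but hydrogens. In the second molecule the double bond runs between C9, a methylene end, and C8. C8 bears a methyl group and a dioxolane ring, a five-membered ring with two oxygens, attached through its carbon between those oxygens. One alkene end carries only hydrogens, and the other carries two carbon groups.

Now the fork. Each end of the nitrone must find one end of the alkene, and there are two ways to pair them. One pairing joins C1 to C8 and O5 to C9, and we call it substituted carbon at carbon; it gives `CC[N:6]1[CH2:1][C@:8](C)(C2OCCO2)[CH2:9][O:5]1`. The other joins C1 to C9 and O5 to C8, and we call it substituted carbon at oxygen; its endo and exo paths end in `CC[N:6]1[CH2:1][CH2:9][C@:8](C)(C2OCCO2)[O:5]1` and `CC[N:6]1[CH2:1][CH2:9][C@@:8](C)(C2OCCO2)[O:5]1`. These two drawings are mirror images, and each path gives both enantiomers. In either pairing two bonds form, C1-N6 drops to a single bond, the alkene bond C8-C9 drops to a single bond, and a five-membered ring closes. Each pairing goes by two names, endo and exo, and that makes four paths.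

The forecaster reasoned that joining C1 to C8 would push the methyl group and the dioxolane ring toward the ethyl group on N6. It reasoned that the small oxygen O5 would accept a quaternary partner more readily. The forecaster expected that partial positive charge would gather on C8 and that O5 should attach there. It judged that both oxygen paths would have barriers below both carbon paths. The forecaster argued, mistakenly, that the exo arrangement would keep the two groups away from the ethyl group and the dipole; in fact the two groups both sit on C8, so when one lies exo the other lies endo. By the same mistake, it expected the endo arrangement to stack them both over the dipole. Exo should then lie below endo in each pairing.

Unless the sentence names something else, read every energy as electronic energy at ωB97M-V/def2-TZVP on geometries from B3LYP-D3(BJ)/def2-SVP in the gas phase and every barrier as measured from the separated molecules. The blind forecast that the barriers would rise in the order the exo substituted carbon at oxygen path, the endo substituted carbon at oxygen path, the exo substituted carbon at carbon path and the endo substituted carbon at carbon path holds as far as the calculation tells them apart: in rising order of the barrier in electronic energy above the separated molecules at ωB97M-V/def2-TZVP//B3LYP-D3(BJ)/def2-SVP in the gas phase: the exo substituted carbon at oxygen path, 10.6 kcal/mol, and the endo substituted carbon at oxygen path, 11.3 kcal/mol, about the same; the exo substituted carbon at carbon path, 13.7 kcal/mol, and the endo substituted carbon at carbon path, 14.3 kcal/mol, about the same.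

Let us put the two oxygen paths side by side. The barrier in electronic energy above the separated molecules at ωB97M-V/def2-TZVP//B3LYP-D3(BJ)/def2-SVP in the gas phase of the exo substituted carbon at oxygen path and that of the endo substituted carbon at oxygen path lie 0.7 kcal/mol apart, which counts as about the same. The exo substituted carbon at oxygen path and the endo substituted carbon at oxygen path lie too close to name a winner. Across the fork, the barrier in electronic energy above the separated molecules at ωB97M-V/def2-TZVP//B3LYP-D3(BJ)/def2-SVP in the gas phase of the exo substituted carbon at oxygen path lies 3.1 kcal/mol below that of the exo substituted carbon at carbon path. Set against the endo path of the other pairing, the barrier in electronic energy above the separated molecules at ωB97M-V/def2-TZVP//B3LYP-D3(BJ)/def2-SVP in the gas phase of the exo substituted carbon at oxygen path lies 3.7 kcal/mol below that of the endo substituted carbon at carbon path.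

Now we turn to the transition states themselves. By bond order is meant the Wiberg bond order in the IAO basis, by charge the IAO charge, at B3LYP-D3(BJ)/def2-SVP. We start where C1 meets C8. On average the two forming bonds stand at 41% of their change in bond order at the transition state of the endo substituted carbon at carbon path, and the transition state of the endo substituted carbon at carbon path is central. On average the two forming bonds stand at 41% of their change in bond order at the transition state of the exo substituted carbon at carbon path, and the transition state of the exo substituted carbon at carbon path is central. At the transition state of the exo substituted carbon at carbon path, C1-C8 and O5-C9 are about equally far along. Then we go over to the pairing where C1 meets C9. On average the two forming bonds stand at 37% of their change in bond order at the transition state of the endo substituted carbon at oxygen path, and the transition state of the endo substituted carbon at oxygen path is early. On average the two forming bonds stand at 37% of their change in bond order at the transition state of the exo substituted carbon at oxygen path, and the transition state of the exo substituted carbon at oxygen path is early.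

How do the two forming bonds stand against each other within each transition state? In rising order of the synchronicity at the transition state: the exo substituted carbon at oxygen path, 0.87, and the endo substituted carbon at oxygen path, 0.89, about the same; the endo substituted carbon at carbon path, 0.96, and the exo substituted carbon at carbon path, 0.98, about the same.

That leaves the atom with the formal minus in the drawing, O5. In rising order of the charge on O5 at the transition state: the endo substituted carbon at oxygen path, -0.46 e, and the exo substituted carbon at oxygen path, -0.46 e, about the same; the endo substituted carbon at carbon path, -0.42 e, and the exo substituted carbon at carbon path, -0.42 e, about the same. Does the charge on O5 at the transition state go along with the barrier here?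

Among the four paths, in every pair that differs in both, the lower barrier in electronic energy above the separated molecules at ωB97M-V/def2-TZVP//B3LYP-D3(BJ)/def2-SVP in the gas phase goes with the more negative charge on O5 at the transition state.

Now the reaction energies. In rising order of the reaction energy in electronic energy between the separate, relaxed molecules of the two sides at ωB97M-V/def2-TZVP//B3LYP-D3(BJ)/def2-SVP in the gas phase: the endo substituted carbon at oxygen path, -37.9 kcal/mol, and the exo substituted carbon at oxygen path, -37.9 kcal/mol, about the same; the endo substituted carbon at carbon path, -34.5 kcal/mol, and the exo substituted carbon at carbon path, -34.5 kcal/mol, about the same. Does the reaction energy go along with the barrier here?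

Among the four paths, in every pair that differs in both, the lower barrier in electronic energy above the separated molecules at ωB97M-V/def2-TZVP//B3LYP-D3(BJ)/def2-SVP in the gas phase goes with the lower reaction energy between the separate, relaxed molecules of the two sides.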